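The bonds to be made and broken in `CC(C)(C)[C:4](=[O:7])[CH2:2][OH:6]>>CC(C)(C)[CH:4]([OH:7])[CH:2]=[O:6]` are four: C4-H2 forms, O7-H6 forms, C2-H2 breaks and O6-H6 breaks. The class of this step gathers steps that start from one molecule, drawn from two public data sets and recomputed at one level, in each of which, as here, a carbon-hydrogen bond forms, a hydrogen-oxygen bond forms, a carbon-hydrogen bond breaks, a hydrogen-oxygen bond breaks, a carbon-oxygen single bond becomes a double bond and a carbon-oxygen double bond becomes a single bond. The class takes in which changing bonds share an atom and leaves out all else in a structure; in size the members go up to 10 non-hydrogen atoms. The reactant, `CC(C)(C)[C:4](=[O:7])[CH2:2][OH:6]`, is a hydroxy ketone. C4 is its carbonyl carbon, double-bonded to O7, and C4 carries a tert-butyl group and C2. C2 is a methylene carbon that carries the hydroxyl oxygen O6, and H2 is one of its two hydrogens. H6 is the hydroxyl hydrogen on O6. C2-O6 rises to a double bond and C4-O7 drops to a single bond. At the saddle point the reacting atoms form a ring of six atoms: C4, H2, C2, O6, H6 and O7. The product, `CC(C)(C)[CH:4]([OH:7])[CH:2]=[O:6]`, is a hydroxy aldehyde, in which C2 is the aldehyde carbon and bears one hydrogen besides O6, and C4 bears the former H2, a hydroxyl group through O7 and the tert-butyl group. Reactant and product are isomers. The two barriers are taken from the minimum at the reactant end of the path; one level serves throughout, B3LYP-D3(BJ)/def2-SVP in the gas phase, for geometries and harmonic frequencies too; in this class one molecule passes through the saddle point. A barrier with zero-point energy is the electronic barrier plus the change in the energy that vibrations retain at absolute zero. This step's barrier goes from 41.8 kcal/mol in electronic energy to 38.3 kcal/mol with zero-point energy: by -3.5 kcal/mol. -4.2 kcal/mol is the median correction over 76 of the class's steps, and -5.1 kcal/mol to -3.3 kcal/mol holds four in five of them; the step told here lies inside that range. For a further step of the class: its electronic barrier less 4.2 kcal/mol, margin 0.9 kcal/mol: enough in at least four of five counted steps. On this step the rule predicts 37.6 kcal/mol, the calculation finds 38.3 kcal/mol, 0.7 kcal/mol away, inside the margin.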